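`c1c[c:3](n(n1)C)[C:1]([N:2]1[CH2:6]CN2c3c(OCC[C@H]2[CH2:4]1)cc1nc(C)nc(c1c3)N[C@H](C)c1cccc(c1F)C(F)F)=[O:5]`

Start with the rings. A quinazoline sits at the core, and its benzene ring is fused to an oxazepine, with the ring oxygen and a ring nitrogen each attached directly to benzene carbons. That same nitrogen and the neighbouring methine carbon are shared with a piperazine, which extends the fused system. The pyrimidine ring of the quinazoline carries a methyl group and a secondary amine, and the amine leads to a chiral benzylic carbon holding a methyl group and a phenyl ring with fluorine and difluoromethyl substituents. The remaining piperazine nitrogen, N2, carries the acyl group, a carbonyl attached to an methylated pyrazole.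

`c1c[c:3](n(n1)C)[C:1]([N:2]1[CH2:6]CN2c3c(OCC[C@H]2[CH2:4]1)cc1nc(C)nc(c1c3)N[C@H](C)c1cccc(c1F)C(F)F)=[O:5]`

The moving part is C1-N2, which joins carbonyl carbon C1 to ring nitrogen N2. What happens here is a turn about the bond from carbon to nitrogen of a tertiary amide. C1 also holds O5 and C3, the pyrazole carbon beside the methylated ring nitrogen, while N2 holds the ring methylenes C4 and C6. The origin of energies and geometries is OrbMol v2, which is a neural network potential.

The forecaster had the drawing, the kind of step and a note on the starting form, and no number at all. Working from those, the forecaster noted that C4 and C6 differed only in what lay beyond them, C4 leading to the ring-fusion stereocentre and C6 to another methylene, and judged that the rotamers should end up close in energy. The barrier, the forecaster reasoned, came mainly from losing the donation of the nitrogen lone pair into the carbonyl, and a dialkyl amide in the gas phase had no polar surroundings to stabilise its charge-separated ground state. The pyrazole seemed to compete with that donation, though the methyl on its neighbouring nitrogen turned the ring partly out of the carbonyl plane and kept the conjugation partial. The same crowding pressed the ring against a flanking methylene in the planar amide, and rotation relieved it, so the forecaster took both effects to lower the barrier modestly. The ring around N2 looked able to let it pyramidalise readily at the saddle, probably with the lone pair pointing away from the carbonyl oxygen side. With the double-bond character gone there, the forecaster pictured the axis stretching.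

Now the calculation. Before the turn C4 stands on the side of O5, and after the turn C6 does. The measure is gas-phase electronic energy, from the starting form, unless noted. The end minus the start comes to 0.0 kcal/mol in electronic energy, and the two count as level. The free energy of the step at 298 K comes to 0.0 kcal/mol. The turn costs a barrier of 11.8 kcal/mol in electronic energy and a barrier of 12.7 kcal/mol in free energy (298 K, one atmosphere, low modes treated after Grimme). The barrier belongs to one starting conformer. For the barrier in electronic energy the guess came to 14.0 kcal/mol, 2.2 kcal/mol too high. OrbMol v2 imitates ωB97M-V/def2-TZVPD.

How far does the axis stretch? At the saddle point C1-N2 reads 1.44 Å; it is 1.37 Å before the turn and 1.36 Å after the turn. The guess for the axis at the saddle point, 1.45 Å, turned out 0.01 Å too long. The total of the bond angles around N2 goes from 357° before the turn to about 330° at the transition state and to 359° after the turn.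

Next, the atoms on N2. At the transition state the torsion angle O5-C1-N2-C4 comes to 61°; it is about -5° before the turn and about 170° after the turn. At the saddle point the torsion angle O5-C1-N2-C6 comes to -60°; it is about -160° before the turn and about 0° after the turn. At the transition state both groups on N2 lean toward O5, one on each face of the carbonyl plane.

Last, the acyl side. Before the turn C1-O5 is 1.22 Å, at the saddle point 1.21 Å, after the turn 1.22 Å. C1-C3 is 1.50 Å before the turn, 1.47 Å in the transition state and 1.50 Å after the turn. The group joined through C1-C3 turns as well. Just one of the two ways over the top was followed.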